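Student: Which number is "the barrier" of this step, `CCC[C:7]#[N+:4][N-:1][C:8](C)=[CH2:2]>>CCC[C:7]1=[N:4][N:1]=[C:8](C)[CH2:2]1`, when one saddle point can be quoted as several?

Tutor: Let us start from the bonds. One new bond has to be made: C7-C2 forms, joining the carbon that bears the propyl chain to the methylene end of the vinyl group. No bond is lost outright as drawn. Around the new bond, drawn orders change: C8-C2 drops to a single bond, N1-C8 rises to a double bond, and C7-N4, drawn triple on the left, stands double on the right. The formal charges on N4 and N1 are gone on the right. The product holds a five-membered ring.

The step drawn here, read from left to right, is a 1,5-electrocyclisation of an N-vinyl nitrile imine.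

So what is open? How high does the saddle point stand over the reactant? What happens to that number when the structures stay and the method of computing the energy changes? And where does the step end?

We need a convention before any energy: unless something else is named, an energy here is an electronic energy at ωB97M-V/def2-TZVP on geometries from B3LYP-D3(BJ)/def2-SVP in the gas phase, and a barrier is counted from the reactant at its lowest located minimum. With that agreed, the calculation finds a barrier in electronic energy above the reactant at its lowest located minimum at ωB97M-V/def2-TZVP//B3LYP-D3(BJ)/def2-SVP in the gas phase that comes to 14.2 kcal/mol.

That is one quoted number for this saddle point, and the same saddle point carries others. Keeping the structures of the saddle point and of the minima on both sides as B3LYP-D3(BJ)/def2-SVP gave them, the barrier in electronic energy above the reactant at its lowest located minimum in the gas phase is 17.5 kcal/mol at B3LYP-D3(BJ)/def2-SVP, 17.0 kcal/mol at B3LYP/6-31G(d), 17.6 kcal/mol at ωB97X-D/def2-SVP and 14.2 kcal/mol at ωB97M-V/def2-TZVP.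

Each of these can be held against the method that produced the geometries. For the first comparison, in electronic energy in the gas phase, the change from B3LYP-D3(BJ)/def2-SVP to B3LYP/6-31G(d)//B3LYP-D3(BJ)/def2-SVP moves the barrier, counted from the reactant at its lowest located minimum, by 0.5 kcal/mol, which counts as about the same. For the second, in electronic energy in the gas phase, the change from B3LYP-D3(BJ)/def2-SVP to ωB97X-D/def2-SVP//B3LYP-D3(BJ)/def2-SVP moves the barrier, counted from the reactant at its lowest located minimum, by 0.1 kcal/mol, which counts as about the same.

Whichever number you quote for this step, name with it the kind of energy, the zero, the method and the medium.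

Now to where the step leads. The step shows a reaction energy in electronic energy between the minima at the two ends of the path at B3LYP-D3(BJ)/def2-SVP in the gas phase that comes to -38.9 kcal/mol. The path closes with a reaction energy in electronic energy between the minima at the two ends of the path at ωB97M-V/def2-TZVP//B3LYP-D3(BJ)/def2-SVP in the gas phase that comes to -49.5 kcal/mol.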